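Student: Looking at `[N-:4]=[N+:8]=[O:1].Fc1ccc(C[C:5]#[CH:3])cc1>>Fc1ccc(C[c:5]2[n:4][n:8][o:1][cH:3]2)cc1`, what has to change between the two sides of this step, and what do I carry away from its numbers?

Tutor: Two bonds have to be made, O1-C3 and N4-C5, and neither has any counterpart on the left side. The step drawn here, read from left to right, is a 1,3-dipolar cycloaddition of nitrous oxide to an alkyne. Take the left side slowly. Nitrous oxide is a chain of three atoms, N4, N8 and O1, with N8 in the middle; N8 carries the formal positive charge and N4 the formal negative one. The alkyne has its triple bond between C3 and C5. C3 is the terminal carbon and carries one hydrogen; C5 carries a methylene group, and that methylene is joined to a benzene ring with a fluorine para to it. On the right side stands one molecule, an uncharged five-membered ring running O1, N8, N4, C5, C3 and back to O1. In it C3 carries its hydrogen and C5 its methylene group. No bond is drawn as cut outright. What is gone is the triple bond C3-C5 and the two double bonds O1-N8 and N8-N4 as drawn on the left; all three are now bonds of the ring.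

The two levels differ in how the energy is computed, not in the structures: the geometries are those of B3LYP-D3(BJ)/def2-SVP; each reaction energy is taken between the separate, relaxed molecules of the two sides; electronic energies in the gas phase are used throughout. At B3LYP/def2-SVP this step's reaction energy is -41.4 kcal/mol; at B3LYP-D3(BJ)/def2-SVP it is -45.8 kcal/mol; the shift is -4.4 kcal/mol. Among the 119 steps counted for this class, the median shift is -4.3 kcal/mol and eight of ten fall between -6.0 kcal/mol and -3.9 kcal/mol; this step is among those counted and lies inside that span. With a further step of this class in hand, the reaction energy at B3LYP-D3(BJ)/def2-SVP is estimated as the one at B3LYP/def2-SVP less 4.3 kcal/mol, allowing 1.7 kcal/mol, that span's farthest reach from its median; it is the shift's spread that the margin measures: how near either level comes to the true value is another matter. This step by the rule: -41.4 kcal/mol less 4.3 kcal/mol comes to -45.7 kcal/mol; the calculation at B3LYP-D3(BJ)/def2-SVP has -45.8 kcal/mol; the two values lie 0.1 kcal/mol apart, inside the margin; without the median shift the two values lie 4.4 kcal/mol apart.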